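Notes for later, groups first. The step as drawn is `O=[C:2]=[CH2:7].FC(F)(F)C=[C:8]=[O:9]>>O=[C:2]1[CH2:7]/[C:8](=C/C(F)(F)F)[O:9]1`. In the plain ketene on the left, C2 carries its own oxygen and C7 is a bare methylene end with two hydrogens on it. Apart from those hydrogens, C7 has only C2 as a neighbour. In the other ketene, C8 carries O9, and its remaining neighbour is a carbon with one hydrogen and the trifluoromethyl group.

Reading across to the right: C7-C8 forms and C2-O9 forms, which closes a four-membered ring of C2, C7, C8 and O9. C7-C2 drops to a single bond, and C8-O9 drops to a single bond. C2 keeps its own oxygen as a carbonyl group, and C8 keeps its double bond to the carbon with the trifluoromethyl group, now outside the ring.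

As drawn, from left to right, this step is a [2+2] cycloaddition of two ketenes to a 4-alkylidene beta-lactone (the diketene type).

The saddle point and the minima on both sides were optimised at B3LYP-D3(BJ)/def2-SVP, and each other level here is a single point on those structures. Open questions: what does each of the other levels do to the barrier, how high is the barrier at each, and what is the reaction energy at each? Convention for these notes: energies are given in electronic energy at B3LYP-D3(BJ)/def2-SVP in the gas phase, unless something else is named, and a barrier is counted from the separated molecules.

Shifts first. With the basis set kept and a new functional, in electronic energy in the gas phase, the change from B3LYP-D3(BJ)/def2-SVP to ωB97X-D/def2-SVP//B3LYP-D3(BJ)/def2-SVP moves the barrier, counted from the separated molecules, by 0.5 kcal/mol, which counts as about the same. With that functional kept and a new basis set, in electronic energy in the gas phase, the change from B3LYP-D3(BJ)/def2-SVP to ωB97X-D/def2-TZVP//B3LYP-D3(BJ)/def2-SVP raises the barrier, counted from the separated molecules, by 1.5 kcal/mol. With yet another basis set on that functional, in electronic energy in the gas phase, the change from B3LYP-D3(BJ)/def2-SVP to ωB97X-D/6-311+G(d,p)//B3LYP-D3(BJ)/def2-SVP moves the barrier, counted from the separated molecules, by 0.4 kcal/mol, which counts as about the same. Last comes a different functional, and in electronic energy in the gas phase, the change from B3LYP-D3(BJ)/def2-SVP to ωB97M-V/def2-TZVP//B3LYP-D3(BJ)/def2-SVP moves the barrier, counted from the separated molecules, by 0.2 kcal/mol, which counts as about the same.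

Now the barriers themselves, in that same order, beginning from the level of the geometry. The calculation gives a 17.9 kcal/mol barrier in electronic energy above the separated molecules at B3LYP-D3(BJ)/def2-SVP in the gas phase. Next in line is an 18.5 kcal/mol barrier in electronic energy above the separated molecules at ωB97X-D/def2-SVP//B3LYP-D3(BJ)/def2-SVP in the gas phase. Then comes a 19.4 kcal/mol barrier in electronic energy above the separated molecules at ωB97X-D/def2-TZVP//B3LYP-D3(BJ)/def2-SVP in the gas phase. After it stands an 18.4 kcal/mol barrier in electronic energy above the separated molecules at ωB97X-D/6-311+G(d,p)//B3LYP-D3(BJ)/def2-SVP in the gas phase. The last of the four single points brings an 18.2 kcal/mol barrier in electronic energy above the separated molecules at ωB97M-V/def2-TZVP//B3LYP-D3(BJ)/def2-SVP in the gas phase.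

On to the two ends of the step, the two ketenes on one side and the four-membered ring on the other, in the same order of levels. The starting entry is a reaction energy of -26.1 kcal/mol in electronic energy between the separate, relaxed molecules of the two sides at B3LYP-D3(BJ)/def2-SVP in the gas phase. Next in line is a reaction energy of -30.7 kcal/mol in electronic energy between the separate, relaxed molecules of the two sides at ωB97X-D/def2-SVP//B3LYP-D3(BJ)/def2-SVP in the gas phase. Then comes a reaction energy of -25.2 kcal/mol in electronic energy between the separate, relaxed molecules of the two sides at ωB97X-D/def2-TZVP//B3LYP-D3(BJ)/def2-SVP in the gas phase. After it stands a reaction energy of -25.0 kcal/mol in electronic energy between the separate, relaxed molecules of the two sides at ωB97X-D/6-311+G(d,p)//B3LYP-D3(BJ)/def2-SVP in the gas phase. The closing entry is a reaction energy of -25.8 kcal/mol in electronic energy between the separate, relaxed molecules of the two sides at ωB97M-V/def2-TZVP//B3LYP-D3(BJ)/def2-SVP in the gas phase.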